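Let us begin with what the board shows. The diene `CC(=O)O[C:1]([CH:5]=[CH2:6])=[CH2:3]` carries the oxygen of an ester group on C1, and C1 stands next to both C3 and C5. C3 and C6 are its two methylene ends. The alkene `NC(=O)[CH:4]=[CH2:2]` carries the amide group on C4, and C2 is its methylene end.

Two new bonds must form between these molecules, and the fork lies in which ends meet. In the meta paths C6 bonds to C2 and C3 bonds to C4, and the product is `CC(=O)O[C:1]1=[CH:5][CH2:6][CH2:2][C@@H:4](C(N)=O)[CH2:3]1`. In the para paths C6 bonds to C4 and C3 bonds to C2, and the product is `CC(=O)O[C:1]1=[CH:5][CH2:6][C@H:4](C(N)=O)[CH2:2][CH2:3]1`. Each pairing comes as an endo and an exo path. In all four transition states the amide carbonyl is s-cis to the double bond of the alkene, with the reacting atoms in a ring of six atoms. On every path C5-C1 rises to a double bond, and C6-C5 and C1-C3 drop to single bonds, as does the double bond of the alkene.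

What should the structures lead us to expect? The forecaster reasoned that the oxygen on C1 would push electron density into the diene unevenly, with more reaching C3 than C6. It reasoned that the amide group would leave C2 as the electron-poor site of the alkene. The forecaster argued that C3 should therefore pair with C2 and C6 with C4, and that both para paths should lie below both meta paths. The forecaster thought that the amide carbonyl would overlap with the diene in the endo arrangement and stabilise that transition state, and that the exo arrangement would forfeit this. The forecaster expected that endo would win within each pairing, by a margin comparable to or smaller than the gap between the pairings. The forecaster expected that the barriers would rise in the order endo para, exo para, endo meta, exo meta.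

Before any energy goes on the board, we fix the convention: what follows is electronic energy at ωB97M-V/def2-TZVP on geometries from B3LYP-D3(BJ)/def2-SVP in the gas phase wherever nothing else is named, with each barrier counted from the separated molecules. The blind forecast that the barriers would rise in the order the endo para path, the exo para path, the endo meta path and the exo meta path does not hold: in rising order of the barrier in electronic energy above the separated molecules at ωB97M-V/def2-TZVP//B3LYP-D3(BJ)/def2-SVP in the gas phase: the exo meta path, 14.1 kcal/mol, and the exo para path, 14.4 kcal/mol, about the same; the endo meta path, 15.6 kcal/mol, and the endo para path, 16.3 kcal/mol, about the same.

We now walk to the four saddle points, and for that we need one more convention: bond orders are Wiberg bond orders in the IAO basis, at B3LYP-D3(BJ)/def2-SVP.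

Start with the endo meta path, where C6 meets C2 and C3 meets C4. C6-C2 at the transition state of the endo meta path, 2.10 Å, is shorter than C3-C4, 2.41 Å. C6-C2 has covered 44% of the way to its product bond order at the transition state of the endo meta path, and C3-C4 has covered 29% of the way to its product bond order.

Then the endo para path, where C3 meets C2 and C6 meets C4. C3-C2 at the transition state of the endo para path, 2.09 Å, is shorter than C6-C4, 2.42 Å. C3-C2 has covered 45% of the way to its product bond order at the transition state of the endo para path, and C6-C4 has covered 28% of the way to its product bond order.

Next comes the exo para path, with the same pairing of ends. C3-C2 at the transition state of the exo para path, 2.12 Å, is shorter than C6-C4, 2.41 Å. C3-C2 has covered 42% of the way to its product bond order at the transition state of the exo para path, and C6-C4 has covered 29% of the way to its product bond order.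

Then the exo meta path, back to C6 with C2 and C3 with C4. C6-C2 at the transition state of the exo meta path, 2.12 Å, is shorter than C3-C4, 2.40 Å. C6-C2 has covered 41% of the way to its product bond order at the transition state of the exo meta path, and C3-C4 has covered 29% of the way to its product bond order.

Where do these saddle points stand along the path? The transition state is early in all four paths.

Now we set the barriers side by side, with the exo meta path as our reference. For the exo para path, the barrier in electronic energy above the separated molecules at ωB97M-V/def2-TZVP//B3LYP-D3(BJ)/def2-SVP in the gas phase of the exo para path and that of the exo meta path lie 0.3 kcal/mol apart, which counts as about the same. The exo meta path and the exo para path lie too close to name a winner. For the endo meta path, the barrier in electronic energy above the separated molecules at ωB97M-V/def2-TZVP//B3LYP-D3(BJ)/def2-SVP in the gas phase of the endo meta path lies 1.5 kcal/mol above that of the exo meta path. For the endo para path, the barrier in electronic energy above the separated molecules at ωB97M-V/def2-TZVP//B3LYP-D3(BJ)/def2-SVP in the gas phase of the endo para path lies 2.2 kcal/mol above that of the exo meta path.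

Last, we look at the products on the right-hand side of the board. For the four paths, in rising order of the reaction energy in electronic energy between the separate, relaxed molecules of the two sides at ωB97M-V/def2-TZVP//B3LYP-D3(BJ)/def2-SVP in the gas phase: the endo meta path, -53.7 kcal/mol, and the exo meta path, -53.7 kcal/mol, about the same; the endo para path, -51.9 kcal/mol, and the exo para path, -51.9 kcal/mol, about the same.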